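The forecaster thought of a charge pair on seeing the structures, with nothing to stabilise it in the gas phase. The reaction as drawn, with labels on the reacting atoms, is `c1cccc(c1)O[C@@:4]([O-:9])([NH2+:11]Cc1ccc(cc1)Cn1c2nc(nc(N(C)C)c2nc1)C(F)(F)F)OC(C)(C)C.c1cc[nH:3][c:2](c1)=[O:10]>>c1cccc(O[C@:4]([OH:9])(OC(C)(C)C)[NH:11]Cc2ccc(cc2)Cn2c3c(c(nc(C(F)(F)F)n3)N(C)C)nc2)c1.c1c[c:2]([n:3]cc1)[OH:10]`. The step is a proton relay through 2-pyridone that turns a zwitterionic tetrahedral adduct into the neutral one.

In the substrate N11 bears H11 and a positive charge, and O9 on C4 bears a negative charge. C4 also carries a phenoxy group and a tert-butoxy group. In the pyridone H3 is on the ring nitrogen N3, and O10 is double-bonded to C2. In the products the former H3 is bonded to O9 and the former H11 is bonded to O10. So O9-H3 and H11-O10 form, and N11-H11 and N3-H3 break.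

The forecaster judged O9 a very strong base held close to an acidic ammonium centre. It reasoned that neutralising this pair should release a great deal of energy. The forecaster expected the pyridone to bridge both sites in a roomy ring of contacts, with little reorganisation needed. It assumed that both protons should lean toward their acceptors in the reactant. The forecaster expected a very low barrier, and it reasoned that zero-point loss in the two stretching modes should lower it further.

For the two lengths, the forecaster argued that the alkoxide pulling on H3 should be the main driving force. It expected H3 to lie near the middle of its transfer, with the bond to O9 remaining long. The forecaster reasoned that O10 should become strongly basic only once the ring had begun to lose H3. It expected N11-H11 to be only modestly stretched beyond a normal ammonium bond.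

Now the calculation. Energies and coordinates were computed with OrbMol v2, which is a neural network potential. Barriers count from the minimum at the start of the path, in gas-phase free energy (298 K, 1 atm, Grimme's treatment of low modes); at the start of the path the molecules lie together as a single complex.

The step as drawn carries a reaction energy of -1.8 kcal/mol, between the two end minima, where the products lie together as one complex. At this level, and between these minima, the step releases less energy than the forecaster expected. The climb comes out as a barrier of 2.2 kcal/mol, and the blind guess of 3.0 kcal/mol for the barrier was 0.8 kcal/mol too high. The start is one located arrangement of the partners, in one conformer, which need not be the lowest.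

Next, the geometry, beginning on the side of H3. The reactant has N3-H3 at 1.04 Å at the path's start. The saddle point has N3-H3 measuring 1.10 Å at the saddle, with O9-H3 of length 1.46 Å at the transition state. The forecast of 1.28 Å for O9-H3 came out 0.18 Å too short. The product has O9-H3 of length 1.00 Å in the path's last minimum.

The bonds can also be read by their strength at the saddle point. Wiberg bond orders were computed with GFN2-xTB. On the side of H3 the transition state shows N3-H3 with a bond order of 0.68 at the saddle and O9-H3 with a bond order of 0.20. The two carbon-oxygen bonds in the picture show C4-O9 with a bond order of 1.20 and O10-C2 with a bond order of 1.31. For the proton H11 the same structure shows N11-H11 with a bond order of 0.38 and H11-O10 with a bond order of 0.49.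

The oxygen of the pyridone comes next. The transition state has an H11-O10 distance of 1.17 Å at the saddle point, and the product has an H11-O10 distance of 0.99 Å at the path's product end.

Then the ammonium proton itself. The reactant has an N11-H11 length of 1.05 Å in the path's first minimum, and the saddle point has N11-H11 measuring 1.34 Å at the saddle. The forecast of 1.12 Å for N11-H11 was 0.22 Å too short. The potential imitates ωB97M-V/def2-TZVPD. The energy of the saddle point was lowered by three tenths of a kcal/mol, a shift fitted to DFT on related steps.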